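In `[C:2]([O:9][C@@:5](c1ccccn1)([CH:4]1CCNCC1)c1ccc(cc1)F)(C)=[O:8]>>[OH:8][C:2](C)=[O:9].c1cc(ccc1[C:5](c1ccccn1)=[C:4]1CCNCC1)F`, C5 carries the acetate oxygen O9, a para-fluorophenyl ring and a pyridine ring bonded through the carbon next to its nitrogen; its fourth neighbour is C4. C4 is a ring carbon that bears H4. That ring is a piperidine of six atoms, and its nitrogen carries a hydrogen. In the acetate group, C2 bears a methyl group and is bonded to both O8 and O9, with O8 drawn as the carbonyl oxygen. As drawn, the step is a loss of acetic acid from an acetate. Two bonds break, O9-C5 and C4-H4, and one forms, O8-H4. C2-O8 falls to a single bond, while C2-O9 and C5-C4 each rise to a double bond. In the acetic acid product, the former H4 sits on O8, and in the alkene product O9 is no longer bonded to C5.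

What does the structure between these two sides look like? How long is O9-C5 there, and how long are the two bonds to H4? The two bonds that break have an O9-C5 length of 1.46 Å in the path's first minimum and a C4-H4 distance of 1.09 Å at the reactant end of the path. The saddle point shows lengths of 1.47 Å for O8-H4 and 2.17 Å for O9-C5 and 1.23 Å for C4-H4. The acid has O8-H4 measuring 1.00 Å at the end of the path.

Here, the Wiberg bond orders stem from GFN2-xTB. How far has each bond changed at the saddle point? Around H4 the structure has a C4-H4 bond order of 0.54 at the saddle point and an O8-H4 bond order of 0.24. Around C5 come an O9-C5 bond order of 0.22 and a C5-C4 bond order of 1.28. The acetate unit shows a C2-O8 bond order of 1.45 and a C2-O9 bond order of 1.47.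

How high does this structure lie, and where do the products lie? The energies and coordinates come from a neural network potential named OrbMol v2. The potential imitates ωB97M-V in def2-TZVPD. Every electronic energy holds a correction from a small network trained on related steps at the potential's target DFT level. Throughout, energies are gas-phase free energy (low modes treated after Grimme, at 298 K and 1 atm), measured from the minimum at the start of the path. This step has a 43.8 kcal/mol barrier. For the products, the computation shows an energy change of -7.5 kcal/mol, between the minima at either end, where the products lie together as one complex. The barrier is that of one initial conformer. A hydrogen bond that is not drawn joins the former H4 to a ring nitrogen at the end. Thermal terms were taken from the potential without the correction.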